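`C[n:3]1[n:2][n:4][c:9](CC2OCCO2)[n:7]1`

A: One position varies in this series: the group on the methylene carbon attached to ring carbon C9. These groups are tried there: (methoxycarbonyl)methyl, tert-butyl, propyl, acetoxymethyl, (trimethylsilyl)methyl, acetyl, difluoromethyl, ethoxycarbonyl, cyclopentyl, propanoyl and benzyl, and the dioxolane ring group of `C[n:3]1[n:2][n:4][c:9](CC2OCCO2)[n:7]1`.

B: What is the ring that carries them?

A: As drawn it has five atoms, four nitrogens and one carbon. Take the reactant `COC(=O)CC[c:9]1[n:4][n:2][n:3](C)[n:7]1`. Going round from C9, the ring runs through N4, N2, N3 and N7 and back to C9, and N3 carries a methyl group in all twelve members.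

B: And what happens to that ring?

A: It opens and loses dinitrogen, as in `COC(=O)CC[c:9]1[n:4][n:2][n:3](C)[n:7]1>>COC(=O)CC[C:9]#[N+:7][N-:3]C.[N:4]#[N:2]`. Two bonds break, C9-N4 and N3-N2. N2 and N4 leave as `N#N`. The other product is a chain, `C[N-:3][N+:7]#[C:9]CCC(=O)OC`, with C9 drawn triply bonded to N7. N7 bears the positive formal charge and N3 the negative one.

B: Where does the varied group sit relative to all that?

A: One methylene stands between C9 and each group, and N7 links C9 to N3. The ring atoms and the methyl group on N3 are common to all twelve members.

B: How do the groups sort, going by the drawings alone?

A: Into four sets. Propyl, tert-butyl, cyclopentyl and benzyl hold only carbon and hydrogen. Acetyl, propanoyl and ethoxycarbonyl put a carbonyl carbon directly on the methylene. Difluoromethyl and the dioxolane ring group put a carbon bearing heteroatoms there, fluorines in the one and ring oxygens in the other. In (methoxycarbonyl)methyl, acetoxymethyl and (trimethylsilyl)methyl a second methylene comes in, and it carries the ester carbonyl carbon, the ester oxygen or the silicon.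

B: That leaves three questions. How high is the barrier for each group, what do the two breaking bonds look like at the transition state, and what happens to the reaction energy from group to group?

A: Barriers come first. Barriers are counted from the reactant at its lowest located minimum; unless something else is named they are given in electronic energy, in the gas phase, at ωB97M-V/def2-TZVP//B3LYP-D3(BJ)/def2-SVP.

B: Begin with a group from the set with the second methylene, beside one of carbon and hydrogen alone.

A: In that pair, the barrier in electronic energy above the reactant at its lowest located minimum at ωB97M-V/def2-TZVP//B3LYP-D3(BJ)/def2-SVP in the gas phase for the (methoxycarbonyl)methyl member, 51.8 kcal/mol, is higher than that for the tert-butyl member, 50.3 kcal/mol.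

B: Now the propyl chain and the acetoxymethyl group.

A: For these two, the barrier in electronic energy above the reactant at its lowest located minimum at ωB97M-V/def2-TZVP//B3LYP-D3(BJ)/def2-SVP in the gas phase for the acetoxymethyl member, 53.2 kcal/mol, is higher than that for the propyl member, 50.9 kcal/mol.

B: And silicon set beside a carbonyl group?

A: Here the barrier in electronic energy above the reactant at its lowest located minimum at ωB97M-V/def2-TZVP//B3LYP-D3(BJ)/def2-SVP in the gas phase for the (trimethylsilyl)methyl member, 51.7 kcal/mol, and that for the acetyl member, 51.5 kcal/mol, are about the same.

B: What about the two fluorines and the ester group?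

A: That pair has it that the barrier in electronic energy above the reactant at its lowest located minimum at ωB97M-V/def2-TZVP//B3LYP-D3(BJ)/def2-SVP in the gas phase for the difluoromethyl member, 52.8 kcal/mol, and that for the ethoxycarbonyl member, 52.2 kcal/mol, are about the same.

B: Then the two groups with a ring of their own made of five atoms.

A: Between them, the barrier in electronic energy above the reactant at its lowest located minimum at ωB97M-V/def2-TZVP//B3LYP-D3(BJ)/def2-SVP in the gas phase for the cyclopentyl member, 50.3 kcal/mol, and that for the 1,3-dioxolan-2-yl member, 49.7 kcal/mol, are about the same. The remaining pair is propanoyl and benzyl, where the barrier in electronic energy above the reactant at its lowest located minimum at ωB97M-V/def2-TZVP//B3LYP-D3(BJ)/def2-SVP in the gas phase for the propanoyl member, 51.5 kcal/mol, and that for the benzyl member, 51.3 kcal/mol, are about the same.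

B: How wide is the whole spread?

A: The calculation finds a range of 3.5 kcal/mol between the lowest and the highest value of the barrier in electronic energy above the reactant at its lowest located minimum at ωB97M-V/def2-TZVP//B3LYP-D3(BJ)/def2-SVP in the gas phase in the series. Beside it stands a range of 2.9 kcal/mol between the lowest and the highest value of the barrier in electronic energy above the reactant at its lowest located minimum at B3LYP-D3(BJ)/def2-SVP in the gas phase in the series.

B: Next, the two breaking bonds. What do they look like at the saddle point?

A: By bond order is meant the Wiberg bond order in the IAO basis, at B3LYP-D3(BJ)/def2-SVP. In these terms, the transition state is late in all twelve members. The optimised structure with the dioxolane ring has C9-N4 at 1.79 Å and N3-N2 at 2.17 Å at the transition state of the 1,3-dioxolan-2-yl member. C9-N4 has made 60% of its change in bond order, and N3-N2 has made 75% of its change in bond order.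

B: And the group with silicon in it?

A: That saddle point shows C9-N4 at 1.83 Å and N3-N2 at 2.10 Å at the transition state of the (trimethylsilyl)methyl member. C9-N4 has made 63% of its change in bond order, and N3-N2 has made 72% of its change in bond order.

B: Now the reaction energies, pair by pair.

A: The first pair comes out with a reaction energy of 28.8 kcal/mol in electronic energy between the separate, relaxed molecules of the two sides at ωB97M-V/def2-TZVP//B3LYP-D3(BJ)/def2-SVP in the gas phase for the (methoxycarbonyl)methyl member, and with a reaction energy of 27.5 kcal/mol in electronic energy between the separate, relaxed molecules of the two sides at ωB97M-V/def2-TZVP//B3LYP-D3(BJ)/def2-SVP in the gas phase for the tert-butyl member.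

B: The propyl chain and the acetoxymethyl group?

A: Those two carry a reaction energy of 28.0 kcal/mol in electronic energy between the separate, relaxed molecules of the two sides at ωB97M-V/def2-TZVP//B3LYP-D3(BJ)/def2-SVP in the gas phase for the propyl member, and a reaction energy of 27.6 kcal/mol in electronic energy between the separate, relaxed molecules of the two sides at ωB97M-V/def2-TZVP//B3LYP-D3(BJ)/def2-SVP in the gas phase for the acetoxymethyl member. The silicon group has a reaction energy of 29.6 kcal/mol in electronic energy between the separate, relaxed molecules of the two sides at ωB97M-V/def2-TZVP//B3LYP-D3(BJ)/def2-SVP in the gas phase for the (trimethylsilyl)methyl member. The acetyl group comes with a reaction energy of 28.3 kcal/mol in electronic energy between the separate, relaxed molecules of the two sides at ωB97M-V/def2-TZVP//B3LYP-D3(BJ)/def2-SVP in the gas phase for the acetyl member.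

B: And the fluorines and the ester group?

A: There the calculation has a reaction energy of 28.7 kcal/mol in electronic energy between the separate, relaxed molecules of the two sides at ωB97M-V/def2-TZVP//B3LYP-D3(BJ)/def2-SVP in the gas phase for the difluoromethyl member, and a reaction energy of 28.1 kcal/mol in electronic energy between the separate, relaxed molecules of the two sides at ωB97M-V/def2-TZVP//B3LYP-D3(BJ)/def2-SVP in the gas phase for the ethoxycarbonyl member. The two ring groups carry a reaction energy of 27.3 kcal/mol in electronic energy between the separate, relaxed molecules of the two sides at ωB97M-V/def2-TZVP//B3LYP-D3(BJ)/def2-SVP in the gas phase for the cyclopentyl member, and a reaction energy of 25.6 kcal/mol in electronic energy between the separate, relaxed molecules of the two sides at ωB97M-V/def2-TZVP//B3LYP-D3(BJ)/def2-SVP in the gas phase for the 1,3-dioxolan-2-yl member. The remaining pair has a reaction energy of 28.4 kcal/mol in electronic energy between the separate, relaxed molecules of the two sides at ωB97M-V/def2-TZVP//B3LYP-D3(BJ)/def2-SVP in the gas phase for the propanoyl member, and a reaction energy of 27.6 kcal/mol in electronic energy between the separate, relaxed molecules of the two sides at ωB97M-V/def2-TZVP//B3LYP-D3(BJ)/def2-SVP in the gas phase for the benzyl member.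

B: Does the reaction energy go along with the barrier here?

A: Among the twelve members, in seventeen of the nineteen pairs that differ in both, the lower barrier in electronic energy above the reactant at its lowest located minimum at ωB97M-V/def2-TZVP//B3LYP-D3(BJ)/def2-SVP in the gas phase goes with the lower reaction energy between the separate, relaxed molecules of the two sides, in the other two with the higher; in sixteen further pairs the barrier differs though the reaction energy does not.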